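For the step `O=[C:4]1[N:7](O)[CH2:1][CH2:8]1>>[CH2:8]=[CH2:1].O=[C:4]=[N:7]O`, how far and which way is the barrier corrected, and what margin goes with a further step of its class? The bonds change in a ring of four atoms at the saddle point: C1, C8, C4 and N7. The steps classed with this one are steps that start from one molecule, taken from two public data sets and computed anew; they share one pattern of bonds with it: a carbon-carbon bond breaks, a carbon-nitrogen bond breaks, a carbon-carbon single bond becomes a double bond and a carbon-nitrogen single bond becomes a double bond. The sorting looks at the changing bonds and at which of them share an atom, at nothing beyond in the molecule; the members hold up to 9 non-hydrogen atoms. The reactant is a cyclic amide with a hydroxyl group on its nitrogen. C4 is the carbonyl carbon and carries the oxygen drawn double-bonded to it. N7 is the ring nitrogen, bonded to C4, to C1 and to the hydroxyl oxygen. C1 and C8 are methylene carbons, each with two hydrogens, bonded to each other. C8-C4 breaks, which parts the methylene carbon C8 from the carbonyl carbon. C1-N7 breaks, which parts the methylene carbon C1 from the nitrogen. These two bonds share no atom. C1-C8 rises to a double bond, and N7-C4 rises to a double bond, in the same step. The products are two molecules: ethene, whose C1-C8 double bond is new, and an isocyanate, in which C4 now bears double bonds to N7 and to oxygen, and N7 has C4 as its only carbon neighbour. Measured from the minimum at the reactant end of the path, the two barriers share one level, B3LYP-D3(BJ)/def2-SVP in the gas phase, which also gave geometries and harmonic frequencies; in this class one molecule passes through the saddle point. Zero-point energy is what a molecule's vibrations keep at absolute zero; a barrier takes in its change from starting point to saddle point. A correction of -2.6 kcal/mol leads from this step's barrier of 47.9 kcal/mol in electronic energy to 45.3 kcal/mol with zero-point energy. Four in five of 77 counted steps of the class show a correction from -3.9 kcal/mol to -1.9 kcal/mol, median -3.1 kcal/mol; this step's correction lies inside that range. A margin of 1.2 kcal/mol around the electronic barrier less 3.1 kcal/mol took in at least four in five of these steps: keep it for a further step. What the median correction gives here, 44.8 kcal/mol, misses the computed 45.3 kcal/mol by 0.5 kcal/mol: inside the margin.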